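`C[C:1]#[C:2]C.C[S:4][OH:7]>>C/[CH:1]=[C:2](\C)[S@@:4](C)=[O:7]`

`C[C:1]#[C:2]C.Fc1c(F)c(F)c([S:4][OH:7])c(F)c1F>>C/[CH:1]=[C:2](\C)[S@:4](c1c(F)c(F)c(F)c(F)c1F)=[O:7]`

The pair shown is made of two reactions of a single class: from left to right as drawn, a syn addition of a sulfenic acid to an alkyne over five centres, giving the vinyl sulfoxide each time.

One change separates the two structures: the group on S4 is a methyl group in the methyl member and a pentafluorophenyl ring in the pentafluorophenyl member. That ring has six carbons: five carry fluorine, and the sixth is bonded to S4. Left-hand side, each member: two separate molecules. One is the alkyne `C[C:1]#[C:2]C`, with its triple bond between C1 and C2 and a methyl group on each of those carbons. The other is the sulfenic acid, `C[S:4][OH:7]` for the methyl member and `[OH:7][S:4]c1c(F)c(F)c(F)c(F)c1F` for the pentafluorophenyl member: S4 is bonded to its group and to O7, and O7 is bonded to H7. Right-hand side: one molecule, the vinyl sulfoxide, `C/[CH:1]=[C:2](\C)[S@@:4](C)=[O:7]` and `C/[CH:1]=[C:2](\C)[S@@:4](=[O:7])c1c(F)c(F)c(F)c(F)c1F` respectively. Bonds, the same for both members: C1-H7 and C2-S4 are new, O7-H7 is gone, C1-C2 is drawn double where it was triple, and the sulfur-oxygen bond is drawn double where it was single. Note on position: the changed group sits directly on S4, an atom whose bonds change, on both sides. On the left S4 holds it alongside O7; on the right, alongside O7 and C2.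

In the solvent model no structure is relaxed again: reactants and products stand as optimised in the gas phase; a difference of 1.0 kcal/mol or less is too close to call; above that, the lower reaction energy is the more negative or less positive one; one definition serves both members: right-hand side less left-hand side, taken between the separate, relaxed molecules of the two sides; the reaction energies compared are electronic ones, from the single level B3LYP-D3(BJ)/def2-SVP.

For the reaction energy in the gas phase the calculation returns -22.5 kcal/mol for the methyl member and -19.3 kcal/mol for the pentafluorophenyl member: the methyl member is lower in reaction energy by 3.2 kcal/mol.

In a conductor-like polarizable continuum model of acetonitrile the reaction energy of the methyl member is -22.3 kcal/mol and that of the pentafluorophenyl member -19.2 kcal/mol; the methyl member's reaction energy is the lower of the two, by 3.1 kcal/mol.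

Run the pentafluorophenyl member's reaction forwards and the methyl member's backwards, on paper: the energy of that exchange is the pentafluorophenyl member's reaction energy less the methyl member's.

The step from the gas phase to the conductor-like model of acetonitrile changes the reaction energy of the methyl member by +0.2 kcal/mol and that of the pentafluorophenyl member by +0.1 kcal/mol; the difference between the two changes by 0.1 kcal/mol, from +3.2 kcal/mol to +3.1 kcal/mol.

For this class the count runs over 217 pairs, which draw on 172 reactions: the median sizes are 0.7 kcal/mol for the shift of a reaction energy and 0.5 kcal/mol for the change of a difference; in eight pairs out of ten the change stays at 0.9 kcal/mol or less; a lower member can be named in the gas phase in 144 pairs: in the conductor-like model of acetonitrile the same member is lower in 133, the other in none, and the call is too close in 11; this pair is part of that count.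

In the case of one more pair from this class, the difference in the gas phase is kept as the estimate in the conductor-like model of acetonitrile, with 0.9 kcal/mol either way covering eight cases out of ten; in 133 of the 144 ranked pairs the lower member stays the same; the 0.5 kcal/mol of a difference compares with 0.7 kcal/mol for a reaction energy on its own: larger, though not double; the accuracy of the continuum model is not what these counts test.

This pair: a change of 0.1 kcal/mol in the difference, within the 0.9 kcal/mol that covers eight pairs in ten; in the gas phase as in the conductor-like model of acetonitrile, the lower reaction energy belongs to the methyl member.

How often such an estimate holds was counted on some computed cases of the class; for further cases it may hold less often.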